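Notes to self on the silyl shift. What the forecaster could see: the structures, the bonds that change, the level and the medium. What it could not see: any number from the calculation.

The step as drawn: `C[C:7](=[O:2])[N:6](c1cccc(F)c1)[SiH3:8]>>C/[C:7]([O:2][SiH3:8])=[N:6]\c1cccc(F)c1`

The step drawn here, read from left to right, is a 1,3-shift of a silyl group from nitrogen to oxygen.

Reading the two sides: on the left, Si8 is bonded to N6, which also carries C7 and the fluorine-bearing aryl ring. C7 carries the methyl group and is double-bonded to O2. On the right, Si8 is bonded to O2, and C7 is double-bonded to N6. C7 is bonded to both N6 and O2 on both sides of the arrow, so silicon moves between two atoms that share one neighbour. Si8 carries three hydrogens on both sides, and nothing in the aryl ring or the methyl group changes as drawn. Si8-O2 forms and Si8-N6 breaks, while N6-C7 gains double-bond character and C7-O2 drops to a single bond.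

Now the forecast. The forecaster pictured a bridged transition state with silicon between nitrogen and oxygen. The forecaster thought silicon would tolerate an expanded coordination sphere well. It expected the three small hydrogens on silicon to keep the bridged geometry cheap to reach. The forecaster reasoned that the bridged arrangement and the partial loss of amide conjugation would be the main costs. It expected the gain to be silicon ending on the harder oxygen. The forecaster reasoned that the fluorine on the ring would weaken the silicon-nitrogen bond somewhat. That should make nitrogen a better leaving partner. The forecaster concluded that a shift needing strong polarization would have a taller barrier than this one. The forecaster expected both silicon bonds to be stretched to similar degrees, since silicon would sit nearly symmetrically between nitrogen and oxygen. The forecaster concluded that a transition state with both partial bonds comparably developed would be central.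

On to the calculation, energies to begin with. The level is ωB97M-V/def2-TZVP//B3LYP-D3(BJ)/def2-SVP in the gas phase and the energies are given in enthalpy, unless something else is named; a barrier is counted from the reactant at its lowest located minimum. The path has a single stage. For the shift as a whole, the calculation has a 0.8 kcal/mol reaction energy in enthalpy between the separate, relaxed molecules of the two sides at ωB97M-V/def2-TZVP//B3LYP-D3(BJ)/def2-SVP in the gas phase.

How high is the climb? One continuum check comes along with that question: going from the gas phase to the SMD (solvation model based on density) continuum model of acetonitrile at B3LYP-D3(BJ)/def2-SVP, in electronic energy, moves the barrier, counted from the reactant at its lowest located minimum, by 0.6 kcal/mol, which counts as about the same. A second one: going from the gas phase to the SMD (solvation model based on density) continuum model of toluene at B3LYP-D3(BJ)/def2-SVP, in electronic energy, moves the barrier, counted from the reactant at its lowest located minimum, by 0.2 kcal/mol, which counts as about the same. On the geometries optimised at B3LYP-D3(BJ)/def2-SVP, the saddle point's and those of the minima on both sides, the barrier in enthalpy above the reactant at its lowest located minimum in the gas phase comes to 11.6 kcal/mol at B3LYP-D3(BJ)/def2-SVP, 9.4 kcal/mol at B3LYP/6-31G(d), 8.8 kcal/mol at PBE0-D3(BJ)/def2-TZVP, 10.9 kcal/mol at ωB97X-D/def2-TZVP and 10.0 kcal/mol at ωB97M-V/def2-TZVP. The blind forecast of 24.0 kcal/mol for the barrier in enthalpy above the reactant at its lowest located minimum at ωB97M-V/def2-TZVP//B3LYP-D3(BJ)/def2-SVP in the gas phase was 14.0 kcal/mol too high.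

Next, the geometry. On the breaking bond, the computed path runs from an Si8-N6 distance of 1.80 Å at the reactant end of the path to an Si8-N6 distance of 2.04 Å at the transition state. The forecast of 2.08 Å for Si8-N6 was 0.04 Å too long, which counts as a hit.

On the forming bond, the optimised structures have an Si8-O2 distance of 1.72 Å at the product end of the path and an Si8-O2 distance of 1.94 Å at the transition state. The forecast of 1.98 Å for Si8-O2 was 0.04 Å too long, which counts as a hit.

How far have the bonds come? By bond order is meant the Wiberg bond order in the IAO basis, by charge the IAO charge, at B3LYP-D3(BJ)/def2-SVP. The two bonds at silicon appear as Si8-O2 with a bond order of 0.44 at the transition state and Si8-N6 with a bond order of 0.46. The two bonds of the carbon centre appear as N6-C7 with a bond order of 1.47 and C7-O2 with a bond order of 1.33. Si8-O2 has covered 58% of the way to its product bond order. Si8-N6 has covered 46% of the way to its product bond order. The two forming and breaking bonds have made 52% of their change in bond order on average, and the calculation has a synchronicity of 0.88 at the transition state. The blind forecast that the transition state would be central holds: this is a central transition state.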